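`O=[C:9](O)[NH2:4].C[CH:5]=[CH2:2]`

Start with the bonds, class. Two bonds are made, C5-C9 forms and C2-N4 forms, and C9-N4 breaks. Look at what that means for the two molecules. In `O=[C:9](O)[NH2:4]` the amino nitrogen N4 sits on the carboxyl carbon C9. In `C[CH:5]=[CH2:2]` the carbon C5 carries a methyl group and is doubly bonded to the methylene end C2. The product is `C[CH:5]([C:9](=O)O)[CH2:2][NH2:4]`. Where have the two fragments gone? The carboxyl group now stands on C5 and the amino group on C2, so the alkene has been pushed in between C9 and N4, and C5-C2 drops to a single bond.

Which atoms take part at the saddle point? C5, C9, N4 and C2, and there they form a ring of four atoms. The saddle point and the minima on both sides of it were optimised at B3LYP-D3(BJ)/def2-SVP, and every other level is a single point on those structures.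

Now you have two questions. How high is the barrier of this step? And by how much does the number differ when another level is put on the same structures? A word on conventions comes before any energy: unless something else is named, an energy here is an electronic energy at B3LYP-D3(BJ)/def2-SVP in the gas phase, and a barrier is counted from the separated molecules.

Take the levels by their names, the geometry's own, then its partner, then the remaining one. According to the calculation, the barrier in electronic energy above the separated molecules in the gas phase, always with the saddle point and the minima on both sides as optimised at B3LYP-D3(BJ)/def2-SVP, comes to 56.3 kcal/mol at B3LYP-D3(BJ)/def2-SVP, 61.6 kcal/mol at B3LYP/def2-SVP and 60.1 kcal/mol at ωB97M-V/def2-TZVP.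

What are the shifts against the geometry's own level? You find that in electronic energy in the gas phase, the change from B3LYP-D3(BJ)/def2-SVP to B3LYP/def2-SVP//B3LYP-D3(BJ)/def2-SVP raises the barrier, counted from the separated molecules, by 5.3 kcal/mol. For the remaining level, in electronic energy in the gas phase, the change from B3LYP-D3(BJ)/def2-SVP to ωB97M-V/def2-TZVP//B3LYP-D3(BJ)/def2-SVP raises the barrier, counted from the separated molecules, by 3.8 kcal/mol.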